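The question is how high the barrier of this step stands, and how that number moves with the kind of energy and the level of theory.

The reactant `C[Si](C)(C)/[CH:8]=[CH:1]/[CH2:4][Si:5](F)(F)F` has a trimethylsilyl group on C8, one end of the double bond C1-C8, and a trifluorosilyl group, with Si5 as its silicon, on the methylene carbon C4, which is attached to C1. The product `C[Si](C)(C)[C@H:8]([CH:1]=[CH2:4])[Si:5](F)(F)F` has both silyl groups on C8, and C1 and C4 now make up a vinyl group. Reading the two structures against each other, Si5-C8 forms, Si5-C4 breaks, C4-C1 rises to a double bond and C1-C8 drops to a single bond. The trimethylsilyl group stays on C8 throughout. The step drawn here, read from left to right, is a 1,3-silyl shift of an allylsilane.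

Three things are open. How high is the saddle point of this shift above the reactant? What happens to that number from one kind of energy to the next? What happens to it on the same geometries at other levels?

For the answer, energies are given in electronic energy at ωB97M-V/def2-TZVP//B3LYP-D3(BJ)/def2-SVP in the gas phase, unless something else is named, and a barrier is counted from the reactant at its lowest located minimum. The step faces a barrier of 43.3 kcal/mol in electronic energy above the reactant at its lowest located minimum at ωB97M-V/def2-TZVP//B3LYP-D3(BJ)/def2-SVP in the gas phase.

Zero-point energy is the vibrational energy that a molecule retains even at absolute zero. With this term, the step shows a barrier of 42.8 kcal/mol in electronic energy with zero-point energy above the reactant at its lowest located minimum at ωB97M-V/def2-TZVP//B3LYP-D3(BJ)/def2-SVP in the gas phase. Going from electronic energy to electronic energy with zero-point energy at B3LYP-D3(BJ)/def2-SVP in the gas phase moves the barrier, counted from the reactant at its lowest located minimum, by 0.5 kcal/mol, which counts as about the same.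

Enthalpy is next, and the step shows a barrier of 42.1 kcal/mol in enthalpy above the reactant at its lowest located minimum at ωB97M-V/def2-TZVP//B3LYP-D3(BJ)/def2-SVP in the gas phase. Going from electronic energy to enthalpy at B3LYP-D3(BJ)/def2-SVP in the gas phase lowers the barrier, counted from the reactant at its lowest located minimum, by 1.2 kcal/mol.

Free energy comes after that, and the calculation yields a barrier of 45.3 kcal/mol in free energy (harmonic, 1 atm) above the reactant at its lowest located minimum at ωB97M-V/def2-TZVP//B3LYP-D3(BJ)/def2-SVP in the gas phase. Going from electronic energy to free energy (harmonic, 1 atm) at B3LYP-D3(BJ)/def2-SVP in the gas phase raises the barrier, counted from the reactant at its lowest located minimum, by 2.0 kcal/mol.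

A separate treatment of the low modes brings a barrier of 44.2 kcal/mol in free energy (low modes after Grimme, 1 atm) above the reactant at its lowest located minimum at ωB97M-V/def2-TZVP//B3LYP-D3(BJ)/def2-SVP in the gas phase. Going from electronic energy to free energy (low modes after Grimme, 1 atm) at B3LYP-D3(BJ)/def2-SVP in the gas phase moves the barrier, counted from the reactant at its lowest located minimum, by 0.9 kcal/mol, which counts as about the same.

What does the standard state do? The harmonic treatment stands at a barrier of 45.3 kcal/mol in free energy (harmonic, 1 M) above the reactant at its lowest located minimum at ωB97M-V/def2-TZVP//B3LYP-D3(BJ)/def2-SVP in the gas phase. The treatment of the low modes stands at a barrier of 44.2 kcal/mol in free energy (low modes after Grimme, 1 M) above the reactant at its lowest located minimum at ωB97M-V/def2-TZVP//B3LYP-D3(BJ)/def2-SVP in the gas phase.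

Now the geometries stay as they are and the level changes. On the geometries optimised at B3LYP-D3(BJ)/def2-SVP, the saddle point's and those of the minima on both sides, the barrier in electronic energy above the reactant at its lowest located minimum in the gas phase comes to 42.2 kcal/mol at B3LYP-D3(BJ)/def2-SVP, 43.5 kcal/mol at B3LYP-D3(BJ)/6-31G(d), 40.9 kcal/mol at M06-2X/6-31G(d), 41.4 kcal/mol at PBE0-D3(BJ)/def2-TZVP and 43.3 kcal/mol at ωB97M-V/def2-TZVP. Set against the geometry's own level, in electronic energy in the gas phase, the change from B3LYP-D3(BJ)/def2-SVP to B3LYP-D3(BJ)/6-31G(d)//B3LYP-D3(BJ)/def2-SVP raises the barrier, counted from the reactant at its lowest located minimum, by 1.3 kcal/mol. Likewise, in electronic energy in the gas phase, the change from B3LYP-D3(BJ)/def2-SVP to M06-2X/6-31G(d)//B3LYP-D3(BJ)/def2-SVP lowers the barrier, counted from the reactant at its lowest located minimum, by 1.3 kcal/mol. Finally, in electronic energy in the gas phase, the change from B3LYP-D3(BJ)/def2-SVP to PBE0-D3(BJ)/def2-TZVP//B3LYP-D3(BJ)/def2-SVP moves the barrier, counted from the reactant at its lowest located minimum, by 0.8 kcal/mol, which counts as about the same.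

That leaves the product at the end of the path. The step has a reaction energy in electronic energy between the minima at the two ends of the path at B3LYP-D3(BJ)/def2-SVP in the gas phase that comes to -4.2 kcal/mol. It also has a reaction energy in electronic energy between the minima at the two ends of the path at ωB97M-V/def2-TZVP//B3LYP-D3(BJ)/def2-SVP in the gas phase that comes to -2.3 kcal/mol.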